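What can be read off the drawing before any number is asked for? The reactant `N[C:7](N)=[N:4][C:1](=O)[C:6](=O)O` has C7 carrying two amino groups and a double bond to N4. N4 is bonded to the carbonyl carbon C1, and C1 is bonded to C6, the carbon of a carboxylic acid group. The same molecule, labelled for the other channel, is `N[C:7](=NC(=O)[C:6](O)=[O:2])[NH2:8]`: there O2 is the carbonyl oxygen on C6 and N8 is one of the two amino nitrogens on C7.

Which bonds does each channel ask for? In channel 1, written `N[C:7](N)=[N:4][C:1](=O)[C:6](=O)O>>N[C:7](N)([N:4]=[C:1]=O)[C:6](=O)O`, C6-C1 breaks and C6-C7 forms. The carboxyl group stands on C1 in the reactant and on C7 in the product, where N4 and C1 belong to an isocyanate group. In channel 2, written `N[C:7](=NC(=O)[C:6](O)=[O:2])[NH2:8]>>N[C:7]1=NC(=O)[C:6](O)([NH2:8])[O:2]1`, C7-N8 breaks, C6-N8 forms and C7-O2 forms, which closes a ring of five atoms in the product `NC1=NC(=O)C(N)(O)O1`. In each channel the reacting atoms make a ring of four at the saddle point.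

What would one expect from the structures alone? The forecaster reasoned that channel 1 is a single shift of the carboxyl group. It reasoned that the amino groups on the receiving carbon should support the new tetrahedral centre, and that the isocyanate left behind should be a comfortable unit. The forecaster thought that a carboxyl group migrates poorly, so that the barrier would not be small. For channel 2 the forecaster argued that an amino shift would have to be coupled to a ring closure onto the very carbon it leaves, and that the guanidine unit would be traded for a weaker arrangement. The forecaster judged that channel 1 would have the lower barrier, with a definite gap.

What has to be known next is the geometry of each saddle point. The calculation gives lengths of 2.37 Å for C6-C7 and 2.62 Å for C6-C1 at the transition state of channel 1. For the other channel it gives lengths of 1.70 Å for C6-N8 and 1.58 Å for C7-O2 and 1.62 Å for C7-N8 at the transition state of channel 2.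

How far has each bond changed there? That question needs a definition: the bond orders are of Wiberg's kind, in the IAO basis, at B3LYP-D3(BJ)/def2-SVP on the data set's geometries. On channel 1, the two forming and breaking bonds have made 57% of their change in bond order on average at the transition state of channel 1, and at the transition state of channel 1, C6-C7 is less advanced than C6-C1. On channel 2, the three forming and breaking bonds have made 55% of their change in bond order on average at the transition state of channel 2, and C7-O2 is further along than C7-N8 at the transition state of channel 2. On where the saddle points stand between the two sides: the transition state is central in both channels. On how evenly the bonds share the change: the synchronicity at the transition state of channel 2, 0.86, is larger than that at the transition state of channel 1, 0.47.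

How high are the barriers? A convention comes before any energy: barriers are counted from the reactant as the data set optimised it on its own; unless something else is named they are given in electronic energy, in the gas phase, at B3LYP-D3/TZVP. The energies are the RGD1 data set's own, at B3LYP-D3/TZVP; the set assigned each saddle point to its reaction with a trained classifier and reports no path followed from any of them at a DFT level; bond orders and charges are ours, at B3LYP-D3(BJ)/def2-SVP on the data set's geometries. On which barrier stands where: the blind forecast that channel 1 would have the lower barrier holds: the barrier in electronic energy at B3LYP-D3/TZVP in the gas phase (above the reactant as the data set optimised it on its own) on channel 1, 62.0 kcal/mol, is lower than that on channel 2, 78.6 kcal/mol. The calculation finds that the barrier in electronic energy at B3LYP-D3/TZVP in the gas phase (above the reactant as the data set optimised it on its own) of channel 2 lies 16.6 kcal/mol above that of channel 1. With that, channel 1 is favoured over channel 2, of the channels that the data set holds from this reactant. On the product sides, the reaction energy in electronic energy at B3LYP-D3/TZVP in the gas phase (between the molecules of the two sides, each as the data set optimised it on its own) on channel 1, 13.5 kcal/mol, is lower than that on channel 2, 17.7 kcal/mol. On the size of the gap: the blind forecast of 10.0 kcal/mol for the gap by which channel 1 would lie below the other, both barriers taken in electronic energy at B3LYP-D3/TZVP in the gas phase (above the reactant as the data set optimised it on its own), came out 6.6 kcal/mol too small.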